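`C[C:5](=[O:2])[C:7](C1CCC1)=[C:9]=[O:6].C[C:4](C(F)(F)F)=[O:3]>>C[C:5]1=[C:7](C2CCC2)[C:9](=[O:6])[O:3][C@:4](C)(C(F)(F)F)[O:2]1`

`C[C:5](=[O:2])[C:7](CC#N)=[C:9]=[O:6].C[C:4](C(F)(F)F)=[O:3]>>C[C:5]1=[C:7](CC#N)[C:9](=[O:6])[O:3][C@@:4](C)(C(F)(F)F)[O:2]1`

The two reactions shown share their class: either one, taken from left to right as drawn, is a [4+2] cycloaddition of an alpha-oxoketene with a carbonyl compound to a 1,3-dioxin-4-one.

The single change between the two structures is the group on C7: the cyclobutyl member carries a cyclobutyl ring there, joined through one of its ring carbons, and the cyanomethyl member carries a methylene carbon that bears the cyano group. On the left-hand side of each reaction stand two separate molecules. In the alpha-oxoketene, C7 is bonded to the acetyl carbon C5, which carries the carbonyl oxygen O2, and is double-bonded to C9, which is in turn double-bonded to O6. The partner in both members is a ketone: its carbonyl carbon C4, double-bonded to O3, bears a methyl group and a trifluoromethyl group. On the right-hand side stands one molecule, with a six-membered ring that runs through O2, C5, C7, C9, O3 and C4 and closes back to O2. Two bonds form, O2-C4 and C9-O3. No connection between two atoms is lost as drawn; the change in the old bonds is one of bond type. O2-C5 drops to a single bond, as do C4-O3 and C7-C9, and C5-C7 rises to a double bond. The varied group stands directly on C7 on both sides, an atom whose own bonds change, and on the right-hand side C7 is a ring atom next to C9, one end of the new bond C9-O3.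

A difference of 1.0 kcal/mol or less is too close to call; above that, the lower reaction energy is the more negative or less positive one; only the level changes; the reaction energies stay electronic and in the gas phase; reactants and products keep the structures optimised at B3LYP-D3(BJ)/def2-SVP, at whichever level their energy is computed; either member's reaction energy is a difference between the separate, relaxed molecules of the two sides: right-hand side less left-hand side.

At B3LYP-D3(BJ)/def2-SVP the cyclobutyl member shows a reaction energy of -32.9 kcal/mol, the cyanomethyl member one of -34.9 kcal/mol; the cyanomethyl member's reaction energy is the lower of the two, by 2.0 kcal/mol.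

The cyclobutyl member's reaction energy at B3LYP-D3(BJ)/def2-TZVP amounts to -23.0 kcal/mol, the cyanomethyl member's to -25.3 kcal/mol; the cyanomethyl member's reaction energy is the lower of the two, by 2.3 kcal/mol.

Subtracting the cyclobutyl member's reaction energy from the cyanomethyl member's gives the energy of a formal exchange: the cyanomethyl member's reaction forwards, the cyclobutyl member's backwards.

The shifts from B3LYP-D3(BJ)/def2-SVP to B3LYP-D3(BJ)/def2-TZVP are +9.9 kcal/mol (the cyclobutyl member) and +9.6 kcal/mol (the cyanomethyl member); with its sign, the difference is -2.0 kcal/mol before and -2.3 kcal/mol after the change, 0.3 kcal/mol apart.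

The count for this class covers 828 pairs built from 470 reactions: the median sizes are 7.5 kcal/mol for the shift of a reaction energy and 0.5 kcal/mol for the change of a difference; in eight pairs out of ten the change stays at 1.0 kcal/mol or less; 555 pairs can be ranked at B3LYP-D3(BJ)/def2-SVP, and at B3LYP-D3(BJ)/def2-TZVP the ranking is unchanged in 506, reversed in none and lost, as too close, in 49; this pair was itself counted for the class.

If a further pair from the class is to be judged, the difference at B3LYP-D3(BJ)/def2-SVP serves as the estimate at B3LYP-D3(BJ)/def2-TZVP, to within 1.0 kcal/mol eight times out of ten; in 506 of the 555 ranked pairs the lower member stays the same; single reaction energies are shifted at least twice as much, 7.5 kcal/mol against 0.5 kcal/mol in the median; the 1.0 kcal/mol reflects how the differences scatter, not how accurate either level is.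

This pair: a change of 0.3 kcal/mol in the difference, within the 1.0 kcal/mol that covers eight pairs in ten; the ranking is the same both times: the cyanomethyl member lies lower at B3LYP-D3(BJ)/def2-SVP and at B3LYP-D3(BJ)/def2-TZVP.

How often such an estimate holds was counted on some computed cases of the class; for further cases it may hold less often.

B3LYP-D3(BJ)/def2-TZVP puts the reaction energies too high: on the same geometries ωB97M-V/def2-TZVP gives -31.1 kcal/mol for the cyclobutyl member and -33.3 kcal/mol for the cyanomethyl member.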